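Which bonds have to be made, and which broken, on the way across `COC(OC)c1cc[n:3][c:7]([N:2]=[N+:1]=[N-:4])c1>>COC(OC)c1cc[n:3]2[c:7](c1)[n:2][n:1][n:4]2`?

The step drawn here, read from left to right, is an azide-tetrazole ring closure.

N3-N4 is the one new bond on the product side. N3 is a ring nitrogen of the reactant and N4 is the terminal nitrogen of its azide chain. The drawing shows no bond gone. C7-N2, the link between ring and chain, is drawn single on the reactant side and gains double-bond character on the product side.

What is the molecule on the reactant side? It is a pyridine ring, with N3 as its nitrogen and C7 as the carbon beside it. C7 carries the azide chain through N2, and the chain runs N2, N1, N4 in a row. N1 bears a formal positive charge and N4 a formal negative charge. The ring carbon opposite N3 carries a dimethoxymethyl group, a carbon with two methoxy groups and one hydrogen.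

What is the molecule on the product side? It is a bicycle with no formal charges. A ring of five atoms, four nitrogens and one carbon, shares one edge with a ring of six atoms. The five-membered ring runs N3, C7, N2, N1, N4 and back to N3. N3 and C7 are the two shared atoms, and N3 has three bonded neighbours where it had two.

The comparison is of electronic energies in the gas phase; one set of geometries, optimised at B3LYP-D3(BJ)/def2-SVP, serves both levels; reaction energies are differences between the reactant and the product, each at its lowest located minimum. At M06-2X/def2-TZVP this step's reaction energy is -2.8 kcal/mol; at ωB97M-V/def2-TZVP it is -5.1 kcal/mol: the reaction energy shifts by -2.3 kcal/mol. Within the class, over 401 counted steps, shifts run from -2.9 kcal/mol to -2.2 kcal/mol in eight cases of ten, with a median of -2.4 kcal/mol; among those counted, this step lies inside that span. Given a further step of the class, take 2.4 kcal/mol off its reaction energy at M06-2X/def2-TZVP to estimate the one at ωB97M-V/def2-TZVP, usually to within 0.5 kcal/mol (how far the span above reaches from its median); that margin is on the change of level alone. Worked on this step, -2.8 kcal/mol less 2.4 kcal/mol makes -5.2 kcal/mol; at ωB97M-V/def2-TZVP the calculation gives -5.1 kcal/mol, a gap of 0.1 kcal/mol, inside the margin.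

How often such an estimate holds was counted on some computed cases of the class; for further cases it may hold less often.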